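In `[OH:9][CH3:6].[H]/[N:5]=[C:1](\C)N(C)C>>[O:9]=[CH2:6].CN(C)[CH:1](C)[NH2:5]`, the bonds C1-H6 and N5-H9 have to be made and the bonds C6-H6 and O9-H9 broken. The bonds that change in this step: a carbon-hydrogen bond forms, a hydrogen-nitrogen bond forms, a carbon-hydrogen bond breaks, a hydrogen-oxygen bond breaks, a carbon-oxygen single bond becomes a double bond and a carbon-nitrogen double bond becomes a single bond; the members of its class, steps that start from two molecules, drawn from a public data set and recomputed here, share this pattern. The class takes in which changing bonds share an atom and leaves out all else in a structure; in size the members go up to 8 non-hydrogen atoms.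

What are the two molecules? One is methanol: O9 is its hydroxyl oxygen and carries H9, while C6 is its methyl carbon and carries H6 and two further hydrogens. The other is an amidine: C1 carries a methyl group and a dimethylamino group besides its double bond to N5, and N5 carries one hydrogen.

Where does each hydrogen go? H6 passes from C6 to C1, and H9 passes from O9 to N5. C6-O9 rises to a double bond, and C1-N5 drops to a single bond. At the saddle point the reacting atoms form a ring of six atoms: C1, N5, H9, O9, C6 and H6.

What comes out? Methanol has become formaldehyde, with two hydrogens left on C6. C1 is now a saturated carbon bearing the former H6, the methyl group, the dimethylamino group and an amino group, whose nitrogen N5 has gained H9.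

Geometries from B3LYP-D3(BJ)/def2-SVP; on them electronic energies in the gas phase, barriers from the separated molecules. 28.6 kcal/mol at B3LYP/def2-SVP, 22.8 kcal/mol at B3LYP-D3(BJ)/def2-SVP: this step's barrier moves by -5.8 kcal/mol between the two. Among the 31 steps of its class computed alike the median move is -4.7 kcal/mol; between -5.7 kcal/mol and -3.8 kcal/mol lie eight of ten: this step lies under the lower end of that span. Take the barrier at B3LYP/def2-SVP of a next step computed alike and add the median of its class; the barrier at B3LYP-D3(BJ)/def2-SVP should lie within 1.0 kcal/mol of that: eight of ten or more of the counted steps lay inside. With nothing added this step's barriers at B3LYP/def2-SVP and at B3LYP-D3(BJ)/def2-SVP lie 5.8 kcal/mol apart; once the median is added the distance is 1.1 kcal/mol (the sum: 23.9 kcal/mol): outside the allowance. This step belongs to the 31 steps counted.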